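Picture the forecaster's first thought on seeing these two molecules: it pictured a peracid handing its outer oxygen to a terminal double bond. Before you follow that thought, fix the names: partner A is `[CH2:10]=[CH:3]C(OC)OC`, which bears C3 and C10, and partner B is `C[C:5](=[O:9])[O:2][OH:7]`, which bears H7, O2, C5, O7 and O9. The whole change, as drawn, is `COC(OC)[CH:3]=[CH2:10].C[C:5](=[O:9])[O:2][OH:7]>>COC(OC)[C@@H:3]1[CH2:10][O:7]1.C[C:5]([OH:9])=[O:2]`.

What can you read off the drawing yourself? O7 ends up in a three-membered ring with the two former alkene carbons. H7 leaves O7 and ends on O9, and the O7-O2 bond breaks, so that the second product is the carboxylic acid `CC(=O)O`.

Now the forecast. The forecaster reasoned that the acetal group on C3 would pull electron density inductively away from the double bond. It reasoned that the attack of the peroxide oxygen on the pi bond should therefore cost somewhat more than on a plain alkyl alkene, and it expected the substituent still to help a bit compared with the bare parent alkene. From this balance came its guessed barrier. The forecaster argued that a weak oxygen-oxygen bond would be traded for two strong carbon-oxygen bonds and a stronger bond to hydrogen, so the step should release much energy. The forecaster concluded that the transition state should therefore look like the reactants. It expected O7-O2 to be stretched but still in place. The hydrogen was expected to stay mainly on O7, with its contact to O9 shortened yet short of a covalent bond.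

Turn now to the optimised saddle point. Where does the peroxide bond stand? It starts with an O7-O2 distance of 1.43 Å at the reactant end of the path, and the calculation finds an O7-O2 distance of 1.85 Å at the transition state. On this length, the forecast of 1.88 Å for O7-O2 is 0.03 Å longer than the calculated value and counts as a hit. And the hydrogen? The saddle point has an O7-H7 distance of 1.02 Å, while across the gap there is an H7-O9 distance of 1.57 Å. The forecast of 1.50 Å for H7-O9 is 0.07 Å shorter than the calculated value and counts as a hit. The two new contacts to carbon complete the geometry: C3-O7 at the transition state, 2.08 Å, is longer than C10-O7, 2.00 Å.

How far has each bond come? A word on the measure: bond orders are Wiberg bond orders in the IAO basis and charges are IAO charges, at B3LYP-D3(BJ)/def2-SVP. For the peroxide bond, O7-O2 has made 48% of its change in bond order at the transition state. For the contacts to carbon, C10-O7 has made 38% of its change in bond order, and C3-O7 has made 33% of its change in bond order. On the hydrogen's side, H7-O9 has made 18% of its change in bond order, and O7-H7 has made 14% of its change in bond order. You can also ask for the sequence on the way: along the path O7-O2 changes before O7-H7, and along the path H7-O9 and O7-H7 change together. Over all five bonds, on average the several forming and breaking bonds stand at 30% of their change in bond order at the transition state. As to the place of the saddle point on the path, the blind forecast that the transition state would be early holds: this is an early transition state.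

What does the climb cost? The convention comes before any energy: barriers are counted from the separated molecules; unless something else is named they are given in electronic energy, in the gas phase, at ωB97M-V/def2-TZVP//B3LYP-D3(BJ)/def2-SVP. You may split the cost between the two molecules, and there the electronic distortion energy of partner A at B3LYP-D3(BJ)/def2-SVP in the gas phase, 1.5 kcal/mol, is smaller than that of partner B, 28.9 kcal/mol. Against that stands an electronic interaction energy of -16.2 kcal/mol between the two distorted partners at the transition state at B3LYP-D3(BJ)/def2-SVP in the gas phase. At the level of the geometry the computed result is a barrier in electronic energy above the separated molecules at B3LYP-D3(BJ)/def2-SVP in the gas phase that comes to 14.1 kcal/mol. The single-point energy yields a barrier in electronic energy above the separated molecules at ωB97M-V/def2-TZVP//B3LYP-D3(BJ)/def2-SVP in the gas phase that comes to 25.3 kcal/mol. Set against this height, the blind forecast of 17.0 kcal/mol for the barrier in electronic energy above the separated molecules at ωB97M-V/def2-TZVP//B3LYP-D3(BJ)/def2-SVP in the gas phase lies 8.3 kcal/mol under the calculated value.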